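Two molecules meet here, and their substituents can be read straight off the drawing. In `C[C:2](C)=[N+:9]=[N-:6]` the carbon of the diazo unit, C2, carries two methyl groups and no hydrogen, and it is joined through N9 to the terminal nitrogen N6. In `[CH:3]#[C:1]COC(C)C` the end carbon of the triple bond, C3, carries one hydrogen. The inner carbon, C1, carries a methylene group, joined through oxygen to an isopropyl group.

The whole change as drawn is `C[C:2](C)=[N+:9]=[N-:6].CC(C)OC[C:1]#[CH:3]>>CC(C)OC[C:1]1=[CH:3][C:2](C)(C)[N:9]=[N:6]1`. The step drawn here, read from left to right, is a 1,3-dipolar cycloaddition of a diazo compound to an alkyne. Reading the product, C2-C3 forms and N6-C1 forms. C2-N9 drops to a single bond, and the triple bond C3-C1 ends as a double bond in the new five-membered ring. C2 keeps both methyl groups, C3 keeps its hydrogen, and C1 keeps its side chain, now with N6 as a neighbour.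

How high is the pass between these two molecules? How far does that figure differ from one level of theory to the next? How much energy does the ring closure release?

The saddle point and the minima on both sides were optimised at B3LYP-D3(BJ)/def2-SVP. At the saddle point the reacting atoms form a ring of five atoms. Every other level here is a single point on those geometries. For the energies, what follows is electronic energy at B3LYP-D3(BJ)/def2-SVP in the gas phase, with each barrier counted from the separated molecules, wherever nothing else is named.

Start with the shifts, taking the two levels that share a functional and then the third. From B3LYP-D3(BJ)/def2-SVP to M06-2X/6-31G(d)//B3LYP-D3(BJ)/def2-SVP the barrier, counted from the separated molecules, rises by 1.6 kcal/mol; both barriers are in electronic energy in the gas phase. Next, from B3LYP-D3(BJ)/def2-SVP to M06-2X/def2-TZVP//B3LYP-D3(BJ)/def2-SVP the barrier, counted from the separated molecules, rises by 4.5 kcal/mol; both barriers are in electronic energy in the gas phase. The third level brings a different functional, and from B3LYP-D3(BJ)/def2-SVP to ωB97X-D/def2-SVP//B3LYP-D3(BJ)/def2-SVP the barrier, counted from the separated molecules, rises by 3.0 kcal/mol; both barriers are in electronic energy in the gas phase.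

Now the heights themselves, in the same order, opening with the level of the geometry. That level gives a barrier of 7.3 kcal/mol at B3LYP-D3(BJ)/def2-SVP in the gas phase, in electronic energy, above the separated molecules. The first single point shows a barrier of 8.9 kcal/mol at M06-2X/6-31G(d)//B3LYP-D3(BJ)/def2-SVP in the gas phase, in electronic energy, above the separated molecules. The second shows a barrier of 11.8 kcal/mol at M06-2X/def2-TZVP//B3LYP-D3(BJ)/def2-SVP in the gas phase, in electronic energy, above the separated molecules. The row closes with a barrier of 10.3 kcal/mol at ωB97X-D/def2-SVP//B3LYP-D3(BJ)/def2-SVP in the gas phase, in electronic energy, above the separated molecules.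

Now the other end of the step, the ring product against the two starting molecules. The level of the geometry gives a reaction energy of -57.9 kcal/mol at B3LYP-D3(BJ)/def2-SVP in the gas phase, in electronic energy, between the separate, relaxed molecules of the two sides. The first single point shows a reaction energy of -64.0 kcal/mol at M06-2X/6-31G(d)//B3LYP-D3(BJ)/def2-SVP in the gas phase, in electronic energy, between the separate, relaxed molecules of the two sides. The second shows a reaction energy of -56.4 kcal/mol at M06-2X/def2-TZVP//B3LYP-D3(BJ)/def2-SVP in the gas phase, in electronic energy, between the separate, relaxed molecules of the two sides. The row closes with a reaction energy of -64.3 kcal/mol at ωB97X-D/def2-SVP//B3LYP-D3(BJ)/def2-SVP in the gas phase, in electronic energy, between the separate, relaxed molecules of the two sides.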